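Notes on this step, frontier orbitals to start with. The reaction is `C[C:5]#[N+:6][S-:3].COC(=O)[C:1]#[N:7]>>COC(=O)[c:1]1[s:3][n:6][c:5](C)[n:7]1`, where partner A is `C[C:5]#[N+:6][S-:3]`, which bears S3, C5 and N6, and partner B is `COC(=O)[C:1]#[N:7]`, which bears C1 and N7. On the occupied side, the calculation places the HOMO of partner A at -5.7 eV at B3LYP-D3(BJ)/def2-SVP and the HOMO of partner B at -8.9 eV at B3LYP-D3(BJ)/def2-SVP. On the empty side stand the LUMO of partner A at -0.2 eV at B3LYP-D3(BJ)/def2-SVP and the LUMO of partner B at -2.1 eV at B3LYP-D3(BJ)/def2-SVP. Two pairings are open: the occupied orbital of one partner with the empty orbital of the other, either way round. Which pairing has the narrower gap? The gap from the HOMO of partner A to the LUMO of partner B at B3LYP-D3(BJ)/def2-SVP, 3.6 eV, is smaller than the gap from the HOMO of partner B to the LUMO of partner A at B3LYP-D3(BJ)/def2-SVP, 8.7 eV.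

Now the drawing itself. In partner A, C5 is bonded to N6 and N6 to S3, and a methyl group sits on C5. N6 carries the formal plus charge and S3 the formal minus charge. In partner B, C1 is triple-bonded to N7, and the ester group sits on C1. Two bonds form: C5-N7 and S3-C1. S3 and C5 are the two ends of a three-atom unit, and C1 and N7 are the two atoms of one triple bond, so a ring closes. Nothing is drawn as breaking, but C5-N6 and N7-C1, triple on the left, are ring bonds on the right. The product `COC(=O)[c:1]1[n:7][c:5](C)[n:6][s:3]1` holds a five-membered ring. In it the ester group stays on C1 and the methyl group on C5.

The step drawn here, read from left to right, is a 1,3-dipolar cycloaddition of a nitrile sulfide to a nitrile.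

Open questions for the transition state: how far apart are the reacting atoms there, and how far has each bond come? The optimised saddle point has C5-N7 at 2.07 Å and S3-C1 at 2.60 Å at the transition state. The finished ring has C5-N7 measuring 1.37 Å at the product end of the path and S3-C1 measuring 1.74 Å. For the bonding itself, one convention to keep in mind: bond orders are Wiberg bond orders in the IAO basis and charges are IAO charges, at B3LYP-D3(BJ)/def2-SVP. The two new bonds show a bond order of 0.29 for C5-N7 at the transition state and a bond order of 0.25 for S3-C1. The two bonds drawn triple show a bond order of 2.23 for C5-N6 and a bond order of 2.57 for N7-C1. On average the two forming bonds stand at 22% of their change in bond order. At the transition state, C5-N7 and S3-C1 are about equally far along, with a synchronicity of 0.96 at the transition state. Where does that put the saddle point between the two ends of the path? This is an early transition state, and the path runs in one stage.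

Back to the orbitals: which partner gives electrons on the way up? Partner A has given up 0.14 e of charge at the transition state, and partner B has taken up 0.14 e of charge at the transition state.

Next, the cost of bending each partner into its shape at the saddle point. A note on the energies from here on: barriers are counted from the complex of the two partners; unless something else is named they are given in free energy (harmonic, 1 atm), in the gas phase, at ωB97M-V/def2-TZVP//B3LYP-D3(BJ)/def2-SVP. The electronic distortion energy of partner B at B3LYP-D3(BJ)/def2-SVP in the gas phase, 4.2 kcal/mol, is smaller than that of partner A, 15.2 kcal/mol. Set against this is an electronic interaction energy of -19.4 kcal/mol between the two distorted partners at the transition state at B3LYP-D3(BJ)/def2-SVP in the gas phase.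

How high is the climb itself? The calculation gives a barrier in free energy (harmonic, 1 atm) above the complex of the two partners at ωB97M-V/def2-TZVP//B3LYP-D3(BJ)/def2-SVP in the gas phase that comes to 14.4 kcal/mol. And where does the step end? The path closes with a reaction energy of -46.7 kcal/mol in free energy (harmonic, 1 atm) between the minima at the two ends of the path at ωB97M-V/def2-TZVP//B3LYP-D3(BJ)/def2-SVP in the gas phase.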